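`[CH2:9]=[CH2:5]` and `C[NH:11][C:4]1=[C:7]=[CH:2]1` are the starting structures of the first reaction, and `C[N:11]=[C:4]=[C:7]=[CH:2][CH2:5][CH3:9]` is where it ends. `[O:3]=[CH2:10]` and `C=[CH:13][N:1]=O` are the starting structures of the second reaction, and `C=[CH:13][CH2:10][O:3][N:1]=O` is where it ends.

Ethene carries a double bond between the methylene carbons C5 and C9. The other starting structure of the first reaction is a three-membered carbon ring: C4, C7 and C2 make up the ring, C7 is drawn with double bonds to C4 and to C2, and a single bond joins C2 to C4. C2 bears one hydrogen, and C4 bears an amino group whose nitrogen N11 carries a methyl group and the hydrogen H11. Traced through the labels, H11 moves from N11 to C9: N11-H11 breaks and C9-H11 forms. At the other end of the ethene double bond, C5 meets the ring at C2: C5-C2 forms, and C2-C4 breaks, which opens the ring. C5-C9 drops to a single bond, and N11-C4 rises to a double bond. The end structure is an open chain that was absent at the start: the methyl group on N11, three double bonds in a row running from N11 through C4 and C7 to C2, and an ethyl group on C2 built from C5 and C9, with the former H11 now among the hydrogens of the methyl end at C9.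

Formaldehyde carries a double bond between C10 and O3, and its two hydrogens sit on C10. The other starting structure of the second reaction is nitrosoethene, a vinyl group whose inner carbon C13 bears a nitroso group, with N1 double-bonded to an unlabelled oxygen. The remaining hydrogens of the second reaction sit on C13 and on the terminal methylene group, all of them on carbon. Along the labels, the nitroso group moves from C13 to O3: C13-N1 breaks and O3-N1 forms. At the carbon end of the formaldehyde double bond, C10-C13 forms, and C10-O3 drops to a single bond. In the calculation the reacting atoms form a ring of four atoms at the transition state. The end structure is again an open chain: the vinyl group stays, its carbon C13 now joined to the new methylene group C10, and O3 links C10 to N1, which keeps its double bond to the unlabelled oxygen.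

Side by side, the drawings share a plan: in each, the double bond of the simple structure, ethene or formaldehyde, ends in a single bond, each of its two ends takes up a new bond, and one of these new bonds joins carbon to carbon. Two bonds form in each reaction; two break in the first reaction and one in the second. The atom that travels is a hydrogen in the first reaction, and in the second reaction it is the nitrogen of the nitroso group. The first reaction opens a ring and ends in a run of double bonds, while the second reaction starts from open chains and ends with an oxygen between carbon and nitrogen. Oxygen appears in the second reaction alone, and the first reaction carries its nitrogen in an amino group, the second in a nitroso group. Across the two drawings, one or more of the bonds that form or break in the first reaction end at a hydrogen atom, in the second reaction none does; both start from two molecules and end as one; the two are paired because their electronic barriers lie within 5.0 kcal/mol, their heavy atoms within three, they share no molecule and are not of one class.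

All barriers here stand at ωB97M-V/def2-TZVP on geometries from B3LYP-D3(BJ)/def2-SVP in the gas phase; each barrier is counted from the separated molecules. Temperature 298.15 K; zero-point and thermal terms from a frequency calculation at B3LYP-D3(BJ)/def2-SVP. The barrier of the first reaction, kind by kind, in kcal/mol: 53.0 (electronic energy), 51.5 (with zero-point energy), 50.5 (enthalpy), 62.2 (free energy, harmonic, 1 atm), 60.4 (free energy, low modes after Grimme, 1 M). The barrier of the second reaction, kind by kind, in kcal/mol: 48.5 (electronic energy), 49.7 (with zero-point energy), 48.8 (enthalpy), 60.3 (free energy, harmonic, 1 atm), 58.6 (free energy, low modes after Grimme, 1 M). At 298.15 K a move of the standard state from 1 atm to 1 M takes 1.9 kcal/mol (RT ln 24.46) off both free-energy barriers: two molecules become one saddle point in each reaction. What is left of the last step once the standard state is set aside, +0.1 in the first reaction and +0.2 kcal/mol in the second, is the low modes' treatment after Grimme.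

The first reaction's barrier is the higher in both: by 4.5 kcal/mol in electronic energy and by 1.8 kcal/mol in free energy (low modes after Grimme, 1 M), a gap narrower by 2.7 kcal/mol. Step by step, the first reaction's barrier less the second's changes by -2.7 with zero-point energy, by -0.1 on the way to enthalpy, by +0.2 on the way to free energy and by -0.1 kcal/mol in the last step; a plus raises the first reaction's barrier against the second's. No other step moves the gap as far as zero-point energy does; that step leads in 57 of every 100 pairs of this kind (a hydrogen at the changing bonds in one reaction alone; both from two molecules to one) chosen as this one is, computed alike, in which one step leads at all. Zero-point energy shifts the first reaction's barrier by -1.5 and the second reaction's by +1.2 kcal/mol; the lower of the two steps is the first reaction's. N11-H11 sits in the amino group that C4 carries on the carbon ring, next to the methyl group on N11. The drawings show nine bonds to hydrogen at the start of the first reaction and five at the start of the second. Above 2,500 cm-1 the first reaction has nine modes in the two separate molecules and eight at the saddle point, the second five and five; in both the first count equals the number of bonds to hydrogen atoms; the first reaction has one such mode fewer at its saddle point and one bond to hydrogen that breaks, N11-H11; the second reaction has none fewer and none that breaks. Of the two zero-point steps the modes above 2,500 cm-1 give -5.4 in the first reaction and 0.0 kcal/mol in the second, the lower in the first reaction; all other modes together give +3.9 in the first and +1.2 kcal/mol in the second. The zero-point step is the lower where a hydrogen is among the atoms whose bonds form or break, as in 67 of 100 pairs of this kind; here every pair of the kind is counted, whichever step leads, and only the two zero-point steps are compared. The modes above 2,500 cm-1 are the stretches of the bonds to hydrogen; in the first reaction the hydrogen whose bond breaks has no such stretch at the saddle point, and that stretch's zero-point energy comes off the barrier; the modes above 2,500 cm-1 put 5.4 kcal/mol between the two zero-point steps, and all other modes together close 2.7 kcal/mol of that gap again.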